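Begin with what sits on the reacting atoms of `C1CC[CH:6]=[N+:1]([O-:9])C1` and `COC(=O)C[C:4]#[CH:2]`. In the nitrone, C6 carries one hydrogen and one ring methylene and is doubly bonded to N1, and N1 also carries O9. Both C6 and N1 belong to a six-membered ring. In the alkyne, C2 carries only a hydrogen, while C4 carries a methylene group that leads on to the methyl ester. The drawings alone leave one thing open: which alkyne carbon meets which end of the nitrone?

Two ways have to be told apart. One is drawn as `C1CC[CH:6]=[N+:1]([O-:9])C1.COC(=O)C[C:4]#[CH:2]>>COC(=O)C[C:4]1=[CH:2][O:9][N:1]2CCCC[C@@H:6]21`: C6-C4 forms and O9-C2 forms, giving `COC(=O)CC1=CON2CCCC[C@H]12`. This is the substituted carbon at carbon path. The other is drawn as `C1CC[CH:6]=[N+:1]([O-:9])C1.COC(=O)C[C:4]#[CH:2]>>COC(=O)C[C:4]1=[CH:2][C@H:6]2CCCC[N:1]2[O:9]1`: C6-C2 forms and O9-C4 forms, giving `COC(=O)C[C:4]1=[CH:2][C@H:6]2CCCC[N:1]2[O:9]1`. This is the substituted carbon at oxygen path. In each product, C6-N1 is drawn single and the link between C2 and C4 is drawn double, and a five-membered ring shares N1 and C6 with the six-membered ring.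

What has to be known before either path can be judged? Some terms need fixing for that: by bond order is meant the Wiberg bond order in the IAO basis, by charge the IAO charge, at B3LYP-D3(BJ)/def2-SVP. Where on its way does each path reach its transition state? How high is each barrier? Does the calculation separate the two paths at all? And what tells the two transition states apart?

Take the saddle points. At each one the reacting atoms form a ring of five atoms. As for their place along the way, the transition state is early in both paths.

Height is the next thing to pin down, and a height needs a convention: energies are given in electronic energy at ωB97M-V/def2-TZVP//B3LYP-D3(BJ)/def2-SVP in the gas phase and a barrier is counted from the separated molecules, unless something else is named. Each path now has its barrier: the barrier in electronic energy above the separated molecules at ωB97M-V/def2-TZVP//B3LYP-D3(BJ)/def2-SVP in the gas phase on the substituted carbon at carbon path, 9.3 kcal/mol, and that on the substituted carbon at oxygen path, 9.4 kcal/mol, are about the same. How wide is the gap between them? In the calculation, the barrier in electronic energy above the separated molecules at ωB97M-V/def2-TZVP//B3LYP-D3(BJ)/def2-SVP in the gas phase of the substituted carbon at oxygen path and that of the substituted carbon at carbon path lie 0.1 kcal/mol apart, which counts as about the same. On the verdict, the substituted carbon at carbon path and the substituted carbon at oxygen path lie too close to name a winner.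

What, then, differs at the two saddle points? A sceptic first sets aside what they share: the two paths are about the same in the mean share of their change in bond order that the two forming bonds have made, the charge on C6 and the charge on O9, all at the transition state. That leaves the balance between the two new bonds of each path. At the transition state of the substituted carbon at carbon path, C6-C4 and O9-C2 are about equally far along. A single number can be set on that balance for each path, and the synchronicity at the transition state of the substituted carbon at oxygen path, 0.91, is smaller than that at the transition state of the substituted carbon at carbon path, 0.99.

How do the two alkyne carbons stand at these saddle points? The calculation has a charge of -0.12 e on C4 at the transition state of the substituted carbon at carbon path, beside a charge of -0.15 e on C2. Across the fork stand a charge of -0.28 e on C2 at the transition state of the substituted carbon at oxygen path, beside a charge of 0.03 e on C4.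

What of the far end of each path, the two fused products? The reaction energy in electronic energy between the separate, relaxed molecules of the two sides at ωB97M-V/def2-TZVP//B3LYP-D3(BJ)/def2-SVP in the gas phase on the substituted carbon at carbon path, -51.1 kcal/mol, and that on the substituted carbon at oxygen path, -51.1 kcal/mol, are about the same.

One question remains: how do the barriers read at the level used for the geometries? The barrier in electronic energy above the separated molecules at B3LYP-D3(BJ)/def2-SVP in the gas phase on the substituted carbon at carbon path, 3.7 kcal/mol, and that on the substituted carbon at oxygen path, 4.1 kcal/mol, are about the same.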